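What can be read off the drawing before any energy is asked for? The reactant `N/[C:4](=[N:7]/O)[CH2:5]O` has a carbon, C4, that carries an amino group, a double bond to the nitrogen N7, and a single bond to the methylene carbon C5. N7 bears a hydroxy group, and C5 bears a hydroxy group of its own. In the product `[NH2+]=[C-:4][N:7](O)[CH2:5]O` the methylene carbon sits on the nitrogen. C5-N7 forms. C5-C4 breaks. C4 is drawn with a formal negative charge next to a positively charged amino nitrogen, and N7 now has three substituents. The three reacting atoms form a ring of three atoms at the transition state.

What would one say from these drawings alone? The forecaster reasoned that turning a normal double bond and a normal single bond into a carbene-like centre should be costly, and it reasoned that the transition state would therefore be late. The forecaster pictured the migrating carbon leaning toward the nitrogen at the outset, so that the new bond would develop before the old one gave way. It expected no intermediate and no second stage. The forecaster judged that migrations creating such a centre should have very high barriers for a single step, and the height was guessed accordingly.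

To test any of this, conventions are needed. On the energies, what follows is electronic energy at B3LYP-D3(BJ)/def2-SVP in the gas phase wherever nothing else is named, with each barrier counted from the minimum at the reactant end of the path. On the bonds, by bond order is meant the Wiberg bond order in the IAO basis.

Where do the atoms stand at the reactant end of the stretch, and what has been paid there? In the calculation, 2% into the stretch of the path in which the bonds change, the electronic energy at B3LYP-D3(BJ)/def2-SVP in the gas phase stands at 47.4 kcal/mol above the minimum at the reactant end of the path; C5-N7 is 2.39 Å long (bond order 0.04), C5-C4 is 1.72 Å long (0.87).

The next thing to know is the height of the top. The computed path shows a barrier in electronic energy above the minimum at the reactant end of the path at B3LYP-D3(BJ)/def2-SVP in the gas phase that comes to 81.8 kcal/mol. Does that figure depend on the method used for the geometry? A single-point energy on the same geometry yields a barrier in electronic energy above the minimum at the reactant end of the path at ωB97M-V/def2-TZVP//B3LYP-D3(BJ)/def2-SVP in the gas phase that comes to 81.9 kcal/mol. Concerning the height, the blind forecast of 68.0 kcal/mol for the barrier in electronic energy above the minimum at the reactant end of the path at B3LYP-D3(BJ)/def2-SVP in the gas phase lies 13.8 kcal/mol under the calculated value.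

Where along the stretch is that top found? According to the calculation, the transition state lies at 45% of the stretch of the path in which the bonds change. As to its position, the blind forecast that the transition state would be late does not hold: judged by how far the bond changes have come, the transition state is central.

How do the two bonds compare at that point? There, at the transition state, C5-N7 is less advanced than C5-C4. The midpoints of the two changes can also be located: C5-C4 is half changed at 37% of the stretch of the path in which the bonds change, and C5-N7 is half changed at 59% of that stretch. On the sequence, the blind forecast that C5-N7 would change before C5-C4 along the path has the numbers leaning against it: they put C5-C4 ahead, though not by enough on every measure for a firm call.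

What remains to look at is the product end of the stretch: the distance from the methylene carbon to each of its two partners, and the energy that is still stored. Here 98% into the stretch of the path in which the bonds change, the electronic energy at B3LYP-D3(BJ)/def2-SVP in the gas phase stands at 49.3 kcal/mol above the minimum at the reactant end of the path; C5-N7 is 1.58 Å long (bond order 0.87), C5-C4 is 2.26 Å long (0.06).

Is there any pause on the way, any second episode of bond change? The blind forecast that the path would run in one stage holds: along the path the bonds change in one stage.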